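The reaction as drawn is `O=[C:1]1[CH:3]=[C:5](c2ccco2)[C@@H:4]1Cl>>O=[C:1]=[CH:3]/[C:5](c1ccco1)=[CH:4]\Cl`. On the left stands a ring of four carbons. C1 carries the carbonyl oxygen. C4, bonded to C1, carries a chlorine atom and a hydrogen and is the stereocentre of the ring. C5, bonded to C4, carries the furan ring through the furan carbon next to its oxygen. C3 carries a hydrogen, is bonded to C1 and has a double bond to C5.

Which bonds have to change between the two sides? C1-C4 breaks, and the ring opens there. C1-C3 rises to a double bond. C5-C4 rises to a double bond. C3-C5 drops to a single bond. The chlorine stays on C4 and the furan ring stays on C5, on the right as on the left. As drawn, from left to right, this step is an electrocyclic ring opening of a cyclobutenone to a vinylketene.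

On which geometries does the calculation stand? The saddle point and the minima on both sides were optimised at B3LYP-D3(BJ)/def2-SVP. Every other level named here is a single point on those geometries. Energies are given in electronic energy at B3LYP-D3(BJ)/def2-SVP in the gas phase, unless something else is named, and a barrier is counted from the minimum at the reactant end of the path.

That leaves three open questions about this one saddle point. What does each change of level do to the barrier? How high is the barrier at each level? And what sign does the reaction energy carry at each of them? The changes come first.

What happens when only the basis set changes and the functional stays? In electronic energy in the gas phase, the change from B3LYP-D3(BJ)/def2-SVP to B3LYP-D3(BJ)/def2-TZVP//B3LYP-D3(BJ)/def2-SVP lowers the barrier, counted from the minimum at the reactant end of the path, by 1.4 kcal/mol.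

What happens when functional and basis set change at once? In electronic energy in the gas phase, the change from B3LYP-D3(BJ)/def2-SVP to M06-2X/def2-TZVP//B3LYP-D3(BJ)/def2-SVP raises the barrier, counted from the minimum at the reactant end of the path, by 2.1 kcal/mol.

What happens when the functional changes on the same basis set? In electronic energy in the gas phase, the change from B3LYP-D3(BJ)/def2-SVP to PBE0-D3(BJ)/def2-SVP//B3LYP-D3(BJ)/def2-SVP raises the barrier, counted from the minimum at the reactant end of the path, by 3.0 kcal/mol.

One level remains, with a functional and a basis set of its own. In electronic energy in the gas phase, the change from B3LYP-D3(BJ)/def2-SVP to ωB97X-D/6-311+G(d,p)//B3LYP-D3(BJ)/def2-SVP raises the barrier, counted from the minimum at the reactant end of the path, by 4.2 kcal/mol.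

With each change told, how high is the barrier itself, in the same order of levels? On the geometries optimised at B3LYP-D3(BJ)/def2-SVP, the saddle point's and those of the minima on both sides, the barrier in electronic energy above the minimum at the reactant end of the path in the gas phase comes to 31.4 kcal/mol at B3LYP-D3(BJ)/def2-SVP, 29.9 kcal/mol at B3LYP-D3(BJ)/def2-TZVP, 33.5 kcal/mol at M06-2X/def2-TZVP, 34.3 kcal/mol at PBE0-D3(BJ)/def2-SVP and 35.6 kcal/mol at ωB97X-D/6-311+G(d,p).

How do the two ends of the path stand to each other, the four-membered ring on one side and the open chain on the other? The step carries a -2.5 kcal/mol reaction energy in electronic energy between the minima at the two ends of the path at B3LYP-D3(BJ)/def2-SVP in the gas phase. Next comes a -2.9 kcal/mol reaction energy in electronic energy between the minima at the two ends of the path at B3LYP-D3(BJ)/def2-TZVP//B3LYP-D3(BJ)/def2-SVP in the gas phase. Then comes a -2.9 kcal/mol reaction energy in electronic energy between the minima at the two ends of the path at M06-2X/def2-TZVP//B3LYP-D3(BJ)/def2-SVP in the gas phase. Beside these stands a 1.7 kcal/mol reaction energy in electronic energy between the minima at the two ends of the path at PBE0-D3(BJ)/def2-SVP//B3LYP-D3(BJ)/def2-SVP in the gas phase. Last comes a 2.4 kcal/mol reaction energy in electronic energy between the minima at the two ends of the path at ωB97X-D/6-311+G(d,p)//B3LYP-D3(BJ)/def2-SVP in the gas phase.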